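`N#CC[N:5]=[N+:9]=[N-:1].C[C:7](C)=[CH:8]C(=O)C(F)(F)F`

Two bonds have to be made: N5-C7 and N1-C8. In the drawing, no bond breaks outright. C7-C8 drops to a single bond. N5-N9 drops to a single bond. N9-N1 is drawn double on both sides. That is my list, and I start from it.

Here is the reaction as drawn: `N#CC[N:5]=[N+:9]=[N-:1].C[C:7](C)=[CH:8]C(=O)C(F)(F)F>>C[C:7]1(C)[N:5](CC#N)[N:9]=[N:1][C@H:8]1C(=O)C(F)(F)F`. I read the left side now. N5 is the azide end that carries the cyanomethyl group. N9 is the central nitrogen, with a formal plus charge. N1 is the terminal nitrogen, with a formal minus charge. On the other partner, C7 carries two methyl groups. C8 carries one hydrogen and the carbonyl group, and the carbon of that carbonyl group carries the trifluoromethyl group. So the labels pair up: N5 goes to C7, the carbon with the two methyl groups, and N1 goes to C8, which keeps its hydrogen.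

Now the right side. The ring in the product has five members. It runs through N5, N9, N1, C8 and C7. N5 now holds three single bonds, to C7, to N9 and to the cyanomethyl carbon. C8 is a stereocentre there. The cyano group and the carbonyl group stay outside the ring, untouched in the drawing.

As drawn, from left to right, this step is a 1,3-dipolar cycloaddition of an azide to an alkene.

The structures are settled, and I commit to them. Now I need my conventions. The setting, unless another is named: electronic energy, B3LYP-D3(BJ)/def2-SVP, the gas phase, with a barrier measured from the complex of the two partners. The charges are IAO charges and the bond orders are of Wiberg's kind, in the IAO basis.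

I go to the path. Along the path the bonds change in one stage. I look at N5 and C7, and at N1 and C8. The point at 4% of the stretch of the path in which the bonds change has an electronic energy at B3LYP-D3(BJ)/def2-SVP in the gas phase of 11.0 kcal/mol above the complex of the two partners, with 2.45 Å for N5-C7 (bond order 0.07), 2.69 Å for N1-C8 (0.04).

Now I want the saddle point itself. Where does the transition state lie? The transition state comes at 44% of the stretch of the path in which the bonds change. And how far have N5-C7 and N1-C8 changed there, taken as a pair? The two forming bonds have made 36% of their change in bond order at the transition state, on average: by that measure (under 40% early, over 60% late) it is early; where it lies on the way, in per cent of the stretch, is another measure.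

I still need its height. How high is the transition state? The calculation gives a barrier of 19.3 kcal/mol at B3LYP-D3(BJ)/def2-SVP in the gas phase, in electronic energy, above the complex of the two partners. Beside it I set a barrier of 23.6 kcal/mol at ωB97M-V/def2-TZVP//B3LYP-D3(BJ)/def2-SVP in the gas phase, in electronic energy, above the complex of the two partners.

I go on toward the right side of the drawing, and I look again at N5 and C7, and at N1 and C8. The point at 76% of the stretch of the path in which the bonds change has an electronic energy at B3LYP-D3(BJ)/def2-SVP in the gas phase of 7.8 kcal/mol above the complex of the two partners, with 1.71 Å for N5-C7 (bond order 0.75), 1.90 Å for N1-C8 (0.68). At 76% of that stretch the path is not yet at its end: the energy there lies 21.3 kcal/mol above the minimum at the product end of the path. Next comes a reaction energy of -13.5 kcal/mol at B3LYP-D3(BJ)/def2-SVP in the gas phase, in electronic energy, between the minima at the two ends of the path.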